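Sulfur with its methyl group is the one substituent that stands on a reacting atom in `[CH:2]#[N+:3][CH2-:8].CS[CH:7]=[CH2:4]>>CS[C@@H:7]1[CH2:8][N:3]=[CH:2][CH2:4]1`. It sits on C7, one of the two alkene carbons of `[CH2:4]=[CH:7]SC`, and C7 otherwise bears a single hydrogen, while the other alkene carbon, C4, is a methylene end with two hydrogens. The second molecule, `[CH:2]#[N+:3][CH2-:8]`, is a unit of three heavy atoms, C2, N3 and C8, and carries no group beyond hydrogen: C2 has one hydrogen and C8 has two. As drawn, C2 is triply bonded to N3, N3 bears a formal positive charge, and C8 is a methylene carbon with a formal negative charge, singly bonded to N3. The central nitrogen thus has no substituent of its own, and the only atoms attached to it are the two ends of the unit.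

The step drawn here, read from left to right, is a 1,3-dipolar cycloaddition of a nitrile ylide to an alkene.

Two new bonds form, and each joins one end of the three-atom unit to one end of the alkene. C2-C4 forms between the carbon that bears one hydrogen and the methylene end of the alkene. C8-C7 forms between the methylene carbon of the ylide and the carbon that bears sulfur. The alkene bond C4-C7 drops to a single bond. No bond is marked as breaking outright: every atom joined to another in the two starting molecules stays joined to it in the product. The group on C7 stands directly on one end of C8-C7, and it stands one atom away from C2-C4, with C7 and C4 between the sulfur and C2.

The product `CS[C@H:7]1[CH2:4][CH:2]=[N:3][CH2:8]1` is a neutral five-membered ring made up of C7, C8, N3, C2 and C4. The formal charges of the ylide are gone from this structure. N3 is now joined to C2 by a double bond and to C8 by a single bond. C2 keeps its one hydrogen, and C4 and C8 keep two hydrogens each. The sulfur group stays on C7, which now has four different neighbours, namely sulfur, hydrogen, C8 and C4, and is drawn with one defined configuration.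

Energies are electronic, at B3LYP-D3(BJ)/def2-SVP in the gas phase, counted from the complex of the two partners; how far a bond has come means the share made of its change in Wiberg bond order between the path's two ends. The barrier comes to 12.3 kcal/mol, the reaction energy to -63.9 kcal/mol. The saddle point in numbers: C2-C4 2.34 Å (bond order 0.29) and C8-C7 2.46 Å (bond order 0.26). 28%: so far, on the mean, the two forming bonds have come at the saddle point; over 166 steps of the class, computed alike, the median is 23%, and the middle eight tenths run from 17% to 27%: this step lies at the upper edge of that span, within a point of its end. Of these steps the half with a reaction energy of -61.9 kcal/mol or under has its saddle points at a median of 22%, the other half at 24%: in this class the bonds have come less far at the saddle points of the more downhill steps; this step is of the more downhill half. Three classes computed alike, in the order of their median reaction energies, each with that median and with the median of how far the bonds have come at its saddle points: this step's own class, 166 steps: -61.9 kcal/mol, 23%; 120 steps of the kind a propargyl Claisen-type [3,3]-sigmatropic rearrangement to an allene: -24.9 kcal/mol, 38%; 67 steps of the kind a [1,7]-sigmatropic hydrogen shift: -3.7 kcal/mol, 49%. Within 6 points of the median of this step's class: there lie eight of ten or more of its steps, and so much a next step of the class has to allow for; less far the more downhill that next step is. B3LYP-D3(BJ)/def2-SVP puts this step's reaction energy too high: on the same geometries ωB97M-V/def2-TZVP gives -71.1 kcal/mol. At ωB97M-V/def2-TZVP the median reaction energy for this step's class would be about -70 kcal/mol in place of -61.9 kcal/mol.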